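Start with the groups on the drawing: `COC[N:2]=[N+:8]=[N-:5].CS(=O)(=O)/[CH:3]=[CH:7]/C>>COC[N:2]1[N:8]=[N:5][C@@H:7](C)[C@@H:3]1S(C)(=O)=O`. The azide carries a methoxymethyl group on N2, and its far end, N5, is bare. On the alkene, a sulfonyl group sits on C3 and a methyl group sits on C7, and those two carbons share the double bond. Two bonds form, N2-C3 and N5-C7. C3-C7 drops to a single bond, and N2-N8 drops to a single bond. The product has a five-membered ring.

The step drawn here, read from left to right, is a 1,3-dipolar cycloaddition of an azide to an alkene.

From the structures one would expect the sulfonyl group to pull electron density out of the double bond and to lower the barrier. The forecaster mistook N5 for the most nucleophilic end, which in an azide is the substituted nitrogen, and reasoned that C7 would be the electrophilic carbon. The methyl group on C7 should raise the barrier at the very carbon that N5 must reach. Two pi bonds traded for two new sigma bonds should make the step clearly exothermic; the forecaster thought the loss of translational freedom would offset part of that.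

The setting, unless another is named: electronic energy, ωB97M-V/def2-TZVP//B3LYP-D3(BJ)/def2-SVP, the gas phase, with a barrier measured from the separated molecules. The calculation gives a 17.9 kcal/mol barrier above the separated molecules, in electronic energy at ωB97M-V/def2-TZVP//B3LYP-D3(BJ)/def2-SVP in the gas phase. The blind forecast of 21.0 kcal/mol for the barrier in electronic energy above the separated molecules at ωB97M-V/def2-TZVP//B3LYP-D3(BJ)/def2-SVP in the gas phase came out 3.1 kcal/mol too high.

With zero-point energy included, the figure stands at a 19.3 kcal/mol barrier above the separated molecules, in electronic energy with zero-point energy at ωB97M-V/def2-TZVP//B3LYP-D3(BJ)/def2-SVP in the gas phase. Enthalpy brings an 18.6 kcal/mol barrier above the separated molecules, in enthalpy at ωB97M-V/def2-TZVP//B3LYP-D3(BJ)/def2-SVP in the gas phase. In free energy, the climb comes to a 33.1 kcal/mol barrier above the separated molecules, in free energy (harmonic, 1 atm) at ωB97M-V/def2-TZVP//B3LYP-D3(BJ)/def2-SVP in the gas phase. The low-mode treatment then brings a 33.5 kcal/mol barrier above the separated molecules, in free energy (low modes after Grimme, 1 atm) at ωB97M-V/def2-TZVP//B3LYP-D3(BJ)/def2-SVP in the gas phase. The standard state of a free energy for dissolved molecules is the fixed reference concentration at which every species is counted. On that footing the two free-energy figures read a 31.2 kcal/mol barrier above the separated molecules, in free energy (harmonic, 1 M) at ωB97M-V/def2-TZVP//B3LYP-D3(BJ)/def2-SVP in the gas phase and a 31.6 kcal/mol barrier above the separated molecules, in free energy (low modes after Grimme, 1 M) at ωB97M-V/def2-TZVP//B3LYP-D3(BJ)/def2-SVP in the gas phase.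

Now keep the same structures and change the method used for the energy. On the geometries optimised at B3LYP-D3(BJ)/def2-SVP, the saddle point's and those of the minima on both sides, the barrier in electronic energy above the separated molecules in the gas phase comes to 7.8 kcal/mol at B3LYP-D3(BJ)/def2-SVP, 19.8 kcal/mol at B3LYP/6-31G(d), 16.3 kcal/mol at B3LYP-D3(BJ)/def2-TZVP, 15.2 kcal/mol at M06-2X/6-311+G(d,p) and 17.9 kcal/mol at ωB97M-V/def2-TZVP. Set against the geometry's own level, from B3LYP-D3(BJ)/def2-SVP to B3LYP/6-31G(d)//B3LYP-D3(BJ)/def2-SVP the barrier, counted from the separated molecules, rises by 12.0 kcal/mol; both barriers are in electronic energy in the gas phase. Likewise, from B3LYP-D3(BJ)/def2-SVP to B3LYP-D3(BJ)/def2-TZVP//B3LYP-D3(BJ)/def2-SVP the barrier, counted from the separated molecules, rises by 8.5 kcal/mol; both barriers are in electronic energy in the gas phase. In the same way, from B3LYP-D3(BJ)/def2-SVP to M06-2X/6-311+G(d,p)//B3LYP-D3(BJ)/def2-SVP the barrier, counted from the separated molecules, rises by 7.4 kcal/mol; both barriers are in electronic energy in the gas phase.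

Now to where the step leads. The path ends with a -18.9 kcal/mol reaction energy between the minima at the two ends of the path, in electronic energy at B3LYP-D3(BJ)/def2-SVP in the gas phase. The better-basis energies give a -22.7 kcal/mol reaction energy between the minima at the two ends of the path, in electronic energy at ωB97M-V/def2-TZVP//B3LYP-D3(BJ)/def2-SVP in the gas phase. The free molecules show a -33.3 kcal/mol reaction energy between the separate, relaxed molecules of the two sides, in electronic energy at ωB97M-V/def2-TZVP//B3LYP-D3(BJ)/def2-SVP in the gas phase. The blind forecast of -30.0 kcal/mol for the reaction energy in electronic energy between the separate, relaxed molecules of the two sides at ωB97M-V/def2-TZVP//B3LYP-D3(BJ)/def2-SVP in the gas phase came out 3.3 kcal/mol too high.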